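In the diene `C=C/C=C/[N+](=O)[O-]`, written with labels as `O=[N+]([O-])/[CH:8]=[CH:2]/[CH:9]=[CH2:1]`, a nitro group sits on C8, one terminus of the four-carbon chain C8, C2, C9, C1, while the other terminus, C1, is an unsubstituted methylene end. In the partner `C=CC(=O)C=C`, with labels `C=CC(=O)[CH:6]=[CH2:4]`, the reacting double bond C6-C4 has a ketone carbonyl attached to C6, and that carbonyl carries a second vinyl group which takes no part in the step. C4 is again a methylene end.

The product `C=CC(=O)[C@@H:6]1[CH2:1][CH:9]=[CH:2][C@@H:8]([N+](=O)[O-])[CH2:4]1` is a cyclohexene. Two bonds form: C1-C6 is a new bond, and C8-C4 is a new bond. C1-C9 drops to a single bond, C2-C8 drops to a single bond, C6-C4 drops to a single bond, and C9-C2 rises to a double bond. The substituted terminus of the diene thus joins the methylene end of the partner, and the methylene end of the diene joins the carbon next to the carbonyl. At the saddle point the reacting atoms form a ring of six atoms; the arrangement is exo, with the diene s-cis.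

The saddle point and the minima on both sides were optimised at B3LYP-D3(BJ)/def2-SVP in the gas phase, and every further level is a single point on those geometries. What remains open is a matter of numbers. How high is the barrier at the level of the geometries? What does each of the other levels give for it, and how far does each value stand from that of the geometries' own level?

On the convention: energies are given in electronic energy at B3LYP-D3(BJ)/def2-SVP in the gas phase, unless something else is named, and a barrier is counted from the separated molecules. The optimisation level itself yields an 8.9 kcal/mol barrier in electronic energy above the separated molecules at B3LYP-D3(BJ)/def2-SVP in the gas phase. Taking the levels by name, the next to consider gives an 18.7 kcal/mol barrier in electronic energy above the separated molecules at B3LYP/6-31G(d)//B3LYP-D3(BJ)/def2-SVP in the gas phase. With the dispersion-corrected variant one finds an 8.7 kcal/mol barrier in electronic energy above the separated molecules at B3LYP-D3(BJ)/6-31G(d)//B3LYP-D3(BJ)/def2-SVP in the gas phase. Then comes a 12.7 kcal/mol barrier in electronic energy above the separated molecules at B3LYP-D3(BJ)/def2-TZVP//B3LYP-D3(BJ)/def2-SVP in the gas phase. The remaining level returns a 16.3 kcal/mol barrier in electronic energy above the separated molecules at ωB97X-D/def2-TZVP//B3LYP-D3(BJ)/def2-SVP in the gas phase.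

The reaction energies belong to a separate question: how much does ring formation release at each level? For the geometries' own level the calculation finds a reaction energy in electronic energy between the separate, relaxed molecules of the two sides at B3LYP-D3(BJ)/def2-SVP in the gas phase that comes to -48.0 kcal/mol. The other four follow in the same sequence, beginning with a reaction energy in electronic energy between the separate, relaxed molecules of the two sides at B3LYP/6-31G(d)//B3LYP-D3(BJ)/def2-SVP in the gas phase that comes to -37.5 kcal/mol. Next stands a reaction energy in electronic energy between the separate, relaxed molecules of the two sides at B3LYP-D3(BJ)/6-31G(d)//B3LYP-D3(BJ)/def2-SVP in the gas phase that comes to -47.3 kcal/mol. It is succeeded by a reaction energy in electronic energy between the separate, relaxed molecules of the two sides at B3LYP-D3(BJ)/def2-TZVP//B3LYP-D3(BJ)/def2-SVP in the gas phase that comes to -40.1 kcal/mol. The series closes with a reaction energy in electronic energy between the separate, relaxed molecules of the two sides at ωB97X-D/def2-TZVP//B3LYP-D3(BJ)/def2-SVP in the gas phase that comes to -48.7 kcal/mol.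

The shifts of the barrier can now be stated, for this one saddle point only. Set against B3LYP-D3(BJ)/def2-SVP, B3LYP/6-31G(d)//B3LYP-D3(BJ)/def2-SVP raises the barrier, counted from the separated molecules, by 9.8 kcal/mol, both in electronic energy in the gas phase. Set against B3LYP-D3(BJ)/def2-SVP, B3LYP-D3(BJ)/6-31G(d)//B3LYP-D3(BJ)/def2-SVP moves the barrier, counted from the separated molecules, by 0.2 kcal/mol, which counts as about the same, both in electronic energy in the gas phase. Set against B3LYP-D3(BJ)/def2-SVP, B3LYP-D3(BJ)/def2-TZVP//B3LYP-D3(BJ)/def2-SVP raises the barrier, counted from the separated molecules, by 3.8 kcal/mol, both in electronic energy in the gas phase. Set against B3LYP-D3(BJ)/def2-SVP, ωB97X-D/def2-TZVP//B3LYP-D3(BJ)/def2-SVP raises the barrier, counted from the separated molecules, by 7.4 kcal/mol, both in electronic energy in the gas phase.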